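`Cl[C:10]1=[CH:9][C:1](=[O:6])[C:8](=[O:4])[O:7]1>>Cl[C:10]([CH:9]=[C:1]=[O:6])=[O:7].[C-:8]#[O+:4]`

`FC(F)[C:10]1=[CH:9][C:1](=[O:6])[C:8](=[O:4])[O:7]1>>FC(F)[C:10]([CH:9]=[C:1]=[O:6])=[O:7].[C-:8]#[O+:4]`

The pair shown is made of two reactions of a single class: from left to right as drawn, a loss of carbon monoxide from a furan-2,3-dione to an alpha-oxoketene each time.

The chloro member and the difluoromethyl member each have one molecule with a five-membered ring on the left-hand side and two molecules on the right-hand side. The ring atoms, in sequence, are C10, C9, C1, C8 and O7, with O6 on C1 and O4 on C8 as carbonyl oxygens. On the right-hand side, C8 and O4 stand as carbon monoxide, and the other molecule is an open chain of O6, C1, C9, C10 and O7. In both reactions O7-C8 and C8-C1 are gone, and these two losses take C8 out of the ring. O7-C10 rises to a double bond, C1-C9 rises to a double bond, and C8-O4 rises to a triple bond. C9-C10 drops to a single bond. The one group that is changed is the substituent on C10: a chlorine atom in the chloro member, a difluoromethyl group bonded through its carbon in the difluoromethyl member. On the left-hand side the group sits on an atom whose bonds change: C10 belongs to both O7-C10 and C9-C10. C10 lies two bonds from C8 and two from C1. On the right-hand side the group stands on C10 as a carbonyl carbon, with C9 next to it and C1 beyond C9.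

For both members the reaction energy is taken between the separate, relaxed molecules of the two sides, right-hand side less left-hand side; neither kind of energy has structures of its own: structures and harmonic frequencies are those of B3LYP-D3(BJ)/def2-SVP; the level B3LYP-D3(BJ)/def2-SVP and the gas phase are common to the four reaction energies; reaction energies are ranked with their signs, the more negative being the lower, and not ranked at 1.0 kcal/mol or less apart; the zero-point-corrected energy of a molecule is its electronic energy together with what its harmonic vibrations hold at absolute zero.

Taken in electronic energy, the reaction energy is 7.3 kcal/mol in the chloro member's case and 16.5 kcal/mol in the difluoromethyl member's; the two differ by 9.2 kcal/mol, with the chloro member the lower.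

The chloro member has a reaction energy of 3.0 kcal/mol in the zero-point-corrected energy, the difluoromethyl member one of 12.1 kcal/mol; the difference comes to 9.1 kcal/mol, and the lower value belongs to the chloro member.

On paper, the difluoromethyl member's reaction forwards and the chloro member's backwards add up to an exchange, whose energy is the difluoromethyl member's reaction energy less the chloro member's.

As the kind of energy changes, the chloro member's reaction energy shifts by -4.3 kcal/mol, the difluoromethyl member's by -4.4 kcal/mol; the difference was +9.2 kcal/mol and becomes +9.1 kcal/mol: a change of 0.1 kcal/mol.

Within the class (341 counted pairs from 235 reactions), 0.1 kcal/mol is the median size of a difference's change, 4.3 kcal/mol that of a reaction energy's shift; in eight pairs out of ten the change is 0.2 kcal/mol or less; 196 pairs can be ranked in electronic energy, and in the zero-point-corrected energy the ranking is unchanged in 193, reversed in none and lost, as too close, in 3; that count includes this pair.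

If a further pair from the class is to be judged, the difference in the zero-point-corrected energy can be put equal to the one in electronic energy, a rule that is off by 0.2 kcal/mol or less eight times out of ten; of the 196 ranked pairs the ranking survives in 193; for a single reaction energy the median shift is 4.3 kcal/mol, two times the difference's 0.1 kcal/mol or more; the 0.2 kcal/mol reflects how the differences scatter, not how accurate the harmonic treatment is.

This pair: a change of 0.1 kcal/mol in the difference, within the 0.2 kcal/mol that covers eight pairs in ten; and the chloro member keeps the lower reaction energy from electronic energy to the zero-point-corrected energy.

How often such an estimate holds was counted on some computed cases of the class; for further cases it may hold less often.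

On the same geometries the more reliable ωB97M-V/def2-TZVP gives electronic reaction energies of +1.8 kcal/mol for the chloro member and +9.9 kcal/mol for the difluoromethyl member. With zero-point energy that makes -2.5 kcal/mol for the chloro member, which is downhill, not uphill.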